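How far along its path does the saddle point of this azide and alkene step lie, and does this step go with its class?

Start with what sits at the reacting atoms in the reaction as drawn, `FC(F)(F)c1ccc([N:9]=[N+:3]=[N-:5])cc1.CO[CH:2]=[CH2:4]>>CO[C@@H:2]1[N:9](c2ccc(C(F)(F)F)cc2)[N:3]=[N:5][CH2:4]1`. The azide `FC(F)(F)c1ccc([N:9]=[N+:3]=[N-:5])cc1` is a chain of three nitrogens: N9, N3 and N5. N9 is the end of the chain that bears an aryl ring, and that ring carries a trifluoromethyl group at the para position relative to N9. N3, in the middle, has the formal positive charge, and N5, at the free end, has the formal negative charge. The partner `CO[CH:2]=[CH2:4]` has two carbons joined by a double bond. C2 bears a methoxy group through its oxygen, along with one hydrogen. C4 is a methylene end with two hydrogens. Of the reacting atoms, N9 and C2 are thus the two that carry a substituent other than hydrogen.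

As drawn, from left to right, this step is a 1,3-dipolar cycloaddition of an azide to an alkene.

Now follow the atoms from left to right. N9 meets C2, and the N9-C2 bond forms. N5 meets C4, and the N5-C4 bond forms. Each of these two new bonds joins one end of the nitrogen chain to one end of the alkene. The C2-C4 bond drops to a single bond. The N9-N3 bond drops to a single bond. The N5-N3 bond is drawn double on both sides. The product `CO[C@@H:2]1[N:9](c2ccc(C(F)(F)F)cc2)[N:3]=[N:5][CH2:4]1` has no formal charge on any atom. In it, N9 bears the aryl ring and is bonded to both N3 and C2. C2 bears the methoxy group and one hydrogen, and C4 is a methylene between C2 and N5, so a ring closes. C2 now has four different substituents and is drawn with one configuration. In the calculation, a path was followed from the saddle point down to both ends, and the two forming bonds can be traced along it. At the saddle point, the reacting atoms N9, C2, C4, N5 and N3 form a ring of five atoms.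

Energies are electronic, at B3LYP-D3(BJ)/def2-SVP in the gas phase, counted from the complex of the two partners; how far a bond has come means the share made of its change in Wiberg bond order between the path's two ends. This step's barrier is 18.3 kcal/mol and its reaction energy -22.5 kcal/mol. The saddle point in numbers: N9-C2 2.28 Å (bond order 0.24) and N5-C4 2.05 Å (bond order 0.43). 34%: so far, on the mean, the two forming bonds have come at the saddle point; over 434 steps of the class, computed alike, the median is 35%, and the middle eight tenths run from 26% to 39%: this step lies inside that span. Of these steps the half with a reaction energy of -21.0 kcal/mol or under has its saddle points at a median of 34%, the other half at 37%: in this class the bonds have come less far at the saddle points of the more downhill steps; this step is of the more downhill half. Three classes computed alike, in the order of their median reaction energies, each with that median and with the median of how far the bonds have come at its saddle points: a 1,3-dipolar cycloaddition of a nitrile sulfide to an alkene, 410 steps: -33.6 kcal/mol, 27%; this step's class, 434 steps: -21.0 kcal/mol, 35%; a cheletropic loss of carbon monoxide from a cyclic ketone to a diene, 333 steps: +28.4 kcal/mol, 58%. On a next step of this step's class allow for 9 points to either side of the class's median: eight of ten or more of its steps lie within that; less far the more downhill that next step is. At the more reliable ωB97M-V/def2-TZVP the median reaction energy for the 1,3-dipolar cycloaddition of a nitrile sulfide to an alkene would be about -44 kcal/mol in place of -33.6 kcal/mol.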